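`FC(F)(F)[C:7]#[N+:2][S-:1].C/[CH:8]=[N:5]/c1ccc(Cl)cc1`

What goes along with the barrier when the group on C7 is varied in the ring closure `FC(F)(F)[C:7]#[N+:2][S-:1].C/[CH:8]=[N:5]/c1ccc(Cl)cc1>>C[C@H:8]1[S:1][N:2]=[C:7](C(F)(F)F)[N:5]1c1ccc(Cl)cc1` and its three relatives?

Two bonds have to be made: C7-N5 forms and S1-C8 forms. None has to be broken outright. C7-N2 drops from the triple bond drawn to a double bond, and N5-C8 drops to a single bond. The new bonds tie the two ends of the chain C7, N2, S1 to N5 and C8. The product `C[C@H]1SN=C(C(F)(F)F)N1c1ccc(Cl)cc1` has a five-membered ring built from two carbons, two nitrogens and one sulfur.

The molecule `C/[CH:8]=[N:5]/c1ccc(Cl)cc1` is the same in all four members: N5 carries a chlorophenyl ring, and C8 carries a methyl group and a hydrogen. What differs is the other molecule, and in it only the group on C7: `FC(F)(F)[C:7]#[N+:2][S-:1]`, `C[C:7]#[N+:2][S-:1]`, `N#CC[C:7]#[N+:2][S-:1]` and `FC(F)[C:7]#[N+:2][S-:1]`. That group sits directly on one of the two atoms that take up a new bond, and two bonds away from S1, the other such atom. As drawn, the members fall into two pairs. The trifluoromethyl and difluoromethyl members bear fluorine on the carbon bound to C7, three atoms in one and two in the other. The methyl and cyanomethyl members bear none there: that carbon has three hydrogens in the methyl member, and two hydrogens and a cyano group in the cyanomethyl member.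

How high is the barrier in each member? Throughout, energies are given in electronic energy at ωB97M-V/def2-TZVP//B3LYP-D3(BJ)/def2-SVP in the gas phase, unless something else is named, and a barrier is counted from the separated molecules. In the calculation, in rising order of the barrier in electronic energy above the separated molecules at ωB97M-V/def2-TZVP//B3LYP-D3(BJ)/def2-SVP in the gas phase: the trifluoromethyl member, -2.0 kcal/mol; the difluoromethyl member, -0.9 kcal/mol, and the cyanomethyl member, -0.7 kcal/mol, about the same; the methyl member, 1.7 kcal/mol.

Now the energy of the whole step, from the separate molecules to the ring. Closing the ring comes with a reaction energy of -53.9 kcal/mol in electronic energy between the separate, relaxed molecules of the two sides at ωB97M-V/def2-TZVP//B3LYP-D3(BJ)/def2-SVP in the gas phase for the trifluoromethyl member. With the group changed, the calculation has a reaction energy of -44.3 kcal/mol in electronic energy between the separate, relaxed molecules of the two sides at ωB97M-V/def2-TZVP//B3LYP-D3(BJ)/def2-SVP in the gas phase for the methyl member. Next stands a reaction energy of -52.8 kcal/mol in electronic energy between the separate, relaxed molecules of the two sides at ωB97M-V/def2-TZVP//B3LYP-D3(BJ)/def2-SVP in the gas phase for the cyanomethyl member. The remaining value is a reaction energy of -53.0 kcal/mol in electronic energy between the separate, relaxed molecules of the two sides at ωB97M-V/def2-TZVP//B3LYP-D3(BJ)/def2-SVP in the gas phase for the difluoromethyl member. Does the reaction energy go along with the barrier here?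

Among the four members, in every pair that differs in both, the lower barrier in electronic energy above the separated molecules at ωB97M-V/def2-TZVP//B3LYP-D3(BJ)/def2-SVP in the gas phase goes with the lower reaction energy between the separate, relaxed molecules of the two sides; in one further pair the barrier differs though the reaction energy does not.

The next place to look is the transition state itself. By bond order is meant the Wiberg bond order in the IAO basis, by charge the IAO charge, at B3LYP-D3(BJ)/def2-SVP. How far have the two new bonds come there? The transition state is early in all four members. Take C7-N5 on its own. In rising order of the length of C7-N5 at the transition state: the trifluoromethyl member, 1.98 Å, and the difluoromethyl member, 1.99 Å, about the same; the cyanomethyl member, 2.03 Å, and the methyl member, 2.03 Å, about the same. Which of the two new bonds has come further? At the transition state of the trifluoromethyl member, C7-N5 is further along than S1-C8, and C7-N5 and S1-C8 are about equally far along at the transition state of the methyl member.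

And the S1-C8 distance at the transition state? In rising order of the length of S1-C8 at the transition state: the methyl member, 2.71 Å; the cyanomethyl member, 2.84 Å; the difluoromethyl member, 2.95 Å; the trifluoromethyl member, 3.17 Å.

Among the four members, in every pair that differs in both, the lower barrier in electronic energy above the separated molecules at ωB97M-V/def2-TZVP//B3LYP-D3(BJ)/def2-SVP in the gas phase goes with the longer S1-C8 distance at the transition state.

The charges at the transition state come next. N5 is the atom that meets C7. The optimised structures have a charge of -0.20 e on N5 at the transition state of the trifluoromethyl member and a charge of -0.26 e on N5 at the transition state of the methyl member. Beside these stand a charge of -0.25 e on N5 at the transition state of the cyanomethyl member and a charge of -0.23 e on N5 at the transition state of the difluoromethyl member. And the charge on C7, the atom that carries the varied group? In rising order of the charge on C7 at the transition state: the trifluoromethyl member, 0.07 e; the difluoromethyl member, 0.11 e; the cyanomethyl member, 0.16 e; the methyl member, 0.19 e.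

Among the four members, in every pair that differs in both, the lower barrier in electronic energy above the separated molecules at ωB97M-V/def2-TZVP//B3LYP-D3(BJ)/def2-SVP in the gas phase goes with the less positive charge on C7 at the transition state.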